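`CO[Si](OC)(OC)/[C:1](=[CH:4]/[CH:6]=[CH2:3])[CH:2]=[CH2:9]>>CO[Si](OC)(OC)[C:1]1=[CH:2][CH2:9][CH2:3][CH:6]=[CH:4]1`

`CC(=O)c1ccc(/[C:1](=[CH:4]/[CH:6]=[CH2:3])[CH:2]=[CH2:9])cc1>>CC(=O)c1ccc([C:1]2=[CH:2][CH2:9][CH2:3][CH:6]=[CH:4]2)cc1`

Taken from left to right as drawn, each of the two reactions is a 6 pi electrocyclic ring closure.

One group separates the two reactions: on C1 the trimethoxysilyl member carries a silicon atom with three methoxy groups, and the 4-acetylphenyl member carries a benzene ring with an acetyl group. Each left-hand side is an open triene, a chain of six carbon atoms with three double bonds. The chain runs from the methylene end C9 through C2, C1, C4 and C6 to the methylene end C3, and its double bonds are C2-C9, C1-C4 and C3-C6. Each right-hand side is a cyclohexadiene, a ring of six carbon atoms with two double bonds. The right-hand side has a new single bond, C3-C9, which closes the ring, and it has double bonds at C1-C2 and C4-C6, where the left-hand side has single bonds. The three double bonds of the chain are gone: C2-C9, C1-C4 and C3-C6 each drop to a single bond. On each side the group stands on C1, an atom whose bonds to C2 and C4 change. C2 stands between C1 and C9, and C4 and C6 stand between C1 and C3. The atom joined to C1 is silicon in the trimethoxysilyl member and a ring carbon in the 4-acetylphenyl member, whose acetyl group stands at the opposite position of the benzene ring.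

One definition serves both members: right-hand side less left-hand side, taken between the reactant and the product, each at its lowest located minimum; which member has the lower, that is the more negative, reaction energy is said only for differences above 1.0 kcal/mol; the level B3LYP-D3(BJ)/def2-SVP and the gas phase are common to the four reaction energies; reactants and products keep the structures optimised at B3LYP-D3(BJ)/def2-SVP, where their harmonic frequencies are computed as well; free energy is meant at 298.15 K, with each molecule as an ideal gas at 1 atm. The reaction energies in electronic energy are -17.0 kcal/mol (the trimethoxysilyl member) and -18.8 kcal/mol (the 4-acetylphenyl member); the difference comes to 1.8 kcal/mol, and the lower value belongs to the 4-acetylphenyl member. Taken in free energy, the reaction energy is -14.8 kcal/mol in the trimethoxysilyl member's case and -15.7 kcal/mol in the 4-acetylphenyl member's: too close to call, the difference being 0.9 kcal/mol. Run the 4-acetylphenyl member's reaction forwards and the trimethoxysilyl member's backwards, on paper: the energy of that exchange is the 4-acetylphenyl member's reaction energy less the trimethoxysilyl member's. The shifts from electronic energy to free energy are +2.2 kcal/mol (the trimethoxysilyl member) and +3.1 kcal/mol (the 4-acetylphenyl member); the difference was -1.8 kcal/mol and becomes -0.9 kcal/mol: a change of 0.9 kcal/mol. For 146 counted pairs from 97 reactions of the class, one reaction energy shifts by 3.2 kcal/mol and a pair's difference by 0.2 kcal/mol (median sizes); in eight pairs out of ten the difference changes by 0.7 kcal/mol at most; a lower member can be named in electronic energy in 101 pairs: in free energy the same member is lower in 84, the other in none, and the call is too close in 17; this pair was itself counted for the class. If a pair is a new one of this class, the difference in electronic energy serves as the estimate in free energy, to within 0.7 kcal/mol eight times out of ten; the ranking is kept in 84 of 101 ranked pairs; single reaction energies are shifted at least twice as much, 3.2 kcal/mol against 0.2 kcal/mol in the median; the counts compare one setting with the other and give no verdict on the harmonic treatment. In this pair the difference changes by 0.9 kcal/mol, outside the rule's 0.7 kcal/mol; the ranking that can be given in electronic energy, with the 4-acetylphenyl member lower, is too close to call in free energy.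

How often such an estimate holds was counted on some computed cases of the class; for further cases it may hold less often.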